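`C[Si](C)(C)[C:2]1=[CH:9][CH:4]=[CH:1][C@@H:5]1[SiH3:7]>>C[Si](C)(C)[C:2]1([SiH3:7])[CH:9]=[CH:4][CH:1]=[CH:5]1`

`F[C:2]1=[CH:9][CH:4]=[CH:1][C@H:5]1[SiH3:7]>>F[C:2]1([SiH3:7])[CH:9]=[CH:4][CH:1]=[CH:5]1`

The two reactions drawn here belong to one class: read from left to right, each is a [1,5]-sigmatropic shift of a silyl group around a cyclopentadiene ring.

The single change between the two structures is the group on C2: the trimethylsilyl member carries a trimethylsilyl group there, three methyl groups on one silicon atom, and the fluoro member carries a fluoro group. Each reactant is a cyclopentadiene, a five-membered carbon ring running C2, C9, C4, C1, C5 and closing back to C2. Ring double bonds join C2 to C9 and C4 to C1. C5 is the saturated ring carbon; it bears a hydrogen atom and the silyl group, whose silicon atom is Si7. In both reactions Si7-C5 breaks and Si7-C2 forms, which carries the silyl group from C5 to its ring neighbour C2. C2-C9 and C4-C1 each drop to a single bond, and C9-C4 and C5-C1 each rise to a double bond. The varied group therefore sits directly on C2, the atom that gains a bond, and next to C5, the atom that loses one. In each product C2 is the saturated ring carbon, bearing the silyl group and the varied group on one atom, and C5 keeps its hydrogen atom.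

At 1.0 kcal/mol or less a gap counts as too close to call; both media use one set of geometries, optimised in the gas phase; all barriers here are electronic energies from one level, B3LYP-D3(BJ)/def2-SVP; the zero of both barriers is the reactant at its lowest located minimum. In the gas phase the barrier is 12.5 kcal/mol for the trimethylsilyl member and 19.8 kcal/mol for the fluoro member; between the two lies a gap of 7.3 kcal/mol, the trimethylsilyl member being the lower. In a conductor-like polarizable continuum model of toluene, the trimethylsilyl member has a barrier of 12.4 kcal/mol and the fluoro member one of 19.8 kcal/mol: the trimethylsilyl member has the lower barrier, by 7.4 kcal/mol. The barriers move by -0.1 kcal/mol for the trimethylsilyl member and by 0.0 kcal/mol for the fluoro member between the gas phase and the conductor-like model of toluene; taken as the fluoro member's barrier less the trimethylsilyl member's, the gap is +7.3 kcal/mol in the gas phase and +7.4 kcal/mol in the conductor-like model of toluene, a move of 0.1 kcal/mol. With 117 pairs of 92 reactions of this class counted, barriers move by 0.0 kcal/mol in the median, gaps by 0.1 kcal/mol, each taken without its sign; in eight of ten pairs the gap moves by 0.2 kcal/mol at most; of the 89 pairs whose gap is called in the gas phase, the order in the conductor-like model of toluene is the same in 86, the reverse in none and too close to call in 3; this pair is one of those counted. With a further pair of the class in view, what the gap is in the gas phase serves as the estimate in the conductor-like model of toluene, and eight of ten stay within 0.2 kcal/mol of that; a barrier by itself moves by 0.0 kcal/mol in the median, no further than a gap (0.1 kcal/mol); these numbers are on the change of medium alone, not on how true the continuum model is. This pair's gap moves by 0.1 kcal/mol, within the allowance of 0.2 kcal/mol; the pair's order holds: the trimethylsilyl member has the lower barrier in the gas phase and in the conductor-like model of toluene.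

How often such an estimate holds was counted on some computed cases of the class; for further cases it may hold less often.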